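A: Our forecaster had the drawn structures, the bonds that change, the level, the medium and the question. Every number of the calculation was hidden from it.

B: Then draw the step for me.

A: `C12CC(C)(CC(=O)C=1[C@H](C=C(N2[C:7](=[O:3])[O:4][C:9]([CH3:1])(C)C)C(OCC)=O)c1ccc(Cl)cc1)C>>[OH:3][C:7](=[O:4])N1C(=C[C@H](c2ccc(Cl)cc2)C2=C1CC(C)(C)CC2=O)C(OCC)=O.[CH2:1]=[C:9](C)C`

B: What is it called?

A: The drawing shows a loss of isobutene from a tert-butyl carbamate.

B: What can be read off the drawing?

A: O3-H1 forms, while O4-C9 and C1-H1 break. C7-O3 drops to a single bond, C7-O4 becomes double and C9-C1 becomes double. C1 is a methyl carbon of the tert-butyl group, and O3 is the carbonyl oxygen of the carbamate.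

B: How did the forecaster picture the transition state?

A: The forecaster reasoned that O4-C9 would stretch first and far. It expected C9 to gain considerable cation character, stabilised by its methyl groups. The forecaster argued that this early heterolysis would make C1 a good proton donor and O3 strongly basic.

B: And where did that place the hydrogen?

A: The forecaster concluded that the transfer should be close to symmetric. It expected C1-H1 to be considerably stretched and O3-H1 to be close to it in length.

B: And the barrier?

A: The forecaster reasoned that the ring nitrogen was conjugated to a vinylogous ketone and an acrylate-type ester. It expected the lone pair to be drawn away from the carbamate. That should make the carbamate a better leaving group and lower the barrier slightly. O3 should also be a little less basic.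

B: Did the kind of energy enter?

A: The forecaster argued that an electronic barrier should stand above an enthalpic one, with no zero-point relief from the lost carbon-hydrogen stretch. The forecaster judged that this effect and the effect of the nitrogen should be balanced against each other.

B: Now the calculation.

A: The neural network potential OrbMol v2 gave both geometries and energies. The potential mimics ωB97M-V with def2-TZVPD. Electronic energies were corrected by a small network taught on related steps at the potential's target DFT level. Barriers count from the path's first minimum, as gas-phase electronic energy.

B: How high is the step?

A: The calculation arrives at an activation barrier of 37.4 kcal/mol. The blind guess of 37.0 kcal/mol for the barrier proved 0.4 kcal/mol too low. The path was traced from a single starting conformer.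

B: And the two sides of the reaction?

A: The products come with a 9.8 kcal/mol reaction energy between the path's two minima, with the products together as one complex.

B: Then the bonds. What happens at O4-C9?

A: The optimised structures have an O4-C9 separation of 1.47 Å in the path's first minimum and O4-C9 at 2.29 Å at the saddle point. GFN2-xTB yielded the bond orders, of Wiberg's kind. The calculation assigns an O4-C9 bond order of 0.14 at the transition state and a C9-C1 bond order of 1.36.

B: And around the carbamate carbon?

A: Around C7 stand a C7-O3 bond order of 1.38 and a C7-O4 bond order of 1.51.

B: What about the hydrogen on the carbon side?

A: C1 and H1 share a C1-H1 bond order of 0.57. The geometries give C1-H1 of length 1.09 Å at the reactant end and C1-H1 at 1.23 Å at the saddle point. For that distance, the forecast of 1.30 Å for C1-H1 was 0.07 Å too long.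

B: And on the oxygen side?

A: O3 and H1 share an O3-H1 bond order of 0.25. The computed distances are O3-H1 at 0.98 Å at the path's end and O3-H1 at 1.45 Å at the transition state. The forecast of 1.32 Å for O3-H1 lay 0.13 Å too short. Electronic energies include no zero-point energy, while a hydrogen moves in this step.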